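`[CH2:2]=[CH:7][CH:5]=[CH2:3].FC(F)[CH:8]=[O:1]`

The aldehyde carries a difluoromethyl group directly on its carbonyl carbon C8, which also bears one hydrogen and is double-bonded to O1. The diene has two unsubstituted methylene ends, C2 and C3, joined by double bonds to the inner carbons C7 and C5. The reaction as drawn is `[CH2:2]=[CH:7][CH:5]=[CH2:3].FC(F)[CH:8]=[O:1]>>FC(F)[C@@H:8]1[CH2:2][CH:7]=[CH:5][CH2:3][O:1]1`.

The step drawn here, read from left to right, is a hetero-Diels-Alder reaction of a diene with a heterodienophile.

Two bonds form, C2-C8 and C3-O1. C8-O1 drops to a single bond, C2-C7 and C5-C3 drop to single bonds, and C7-C5 rises to a double bond. The product is a six-membered ring containing O1, with the difluoromethyl group on C8.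

The forecaster reasoned that a carbonyl partner would be a weaker dienophile than an alkene of similar size. It reasoned that the difluoromethyl group would pull electron density from C8 and lower the empty orbital of the aldehyde. That group should lower the barrier against an unsubstituted aldehyde. The forecaster reasoned that two pi bonds would be traded for a carbon-carbon and a carbon-oxygen single bond. It expected a downhill step. It expected less release than in the all-carbon version since a carbon-oxygen pi bond should cost more to give up.

In the calculation the transition state is endo, and its reacting atoms form a ring of six atoms. For the energies, what follows is electronic energy at ωB97M-V/def2-TZVP on geometries from B3LYP-D3(BJ)/def2-SVP in the gas phase, with each barrier counted from the separated molecules, wherever nothing else is named. The calculation gives a 19.5 kcal/mol barrier above the separated molecules, in electronic energy at ωB97M-V/def2-TZVP//B3LYP-D3(BJ)/def2-SVP in the gas phase. The blind forecast of 23.0 kcal/mol for the barrier in electronic energy above the separated molecules at ωB97M-V/def2-TZVP//B3LYP-D3(BJ)/def2-SVP in the gas phase turned out 3.5 kcal/mol too high.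

This is only the bottom rung of a ladder of energy kinds. The next rung yields a 21.8 kcal/mol barrier above the separated molecules, in electronic energy with zero-point energy at ωB97M-V/def2-TZVP//B3LYP-D3(BJ)/def2-SVP in the gas phase. The enthalpy of activation is the difference in enthalpy between the transition state and the reactants, which is the electronic energy plus zero-point energy, thermal energy and the pressure-volume term. On that scale the saddle point stands at a 20.6 kcal/mol barrier above the separated molecules, in enthalpy at ωB97M-V/def2-TZVP//B3LYP-D3(BJ)/def2-SVP in the gas phase. The climb in free energy comes out as a 34.6 kcal/mol barrier above the separated molecules, in free energy (harmonic, 1 atm) at ωB97M-V/def2-TZVP//B3LYP-D3(BJ)/def2-SVP in the gas phase. A separate treatment of the low modes leads to a 34.9 kcal/mol barrier above the separated molecules, in free energy (low modes after Grimme, 1 atm) at ωB97M-V/def2-TZVP//B3LYP-D3(BJ)/def2-SVP in the gas phase. A change of standard state then turns this into a 33.0 kcal/mol barrier above the separated molecules, in free energy (low modes after Grimme, 1 M) at ωB97M-V/def2-TZVP//B3LYP-D3(BJ)/def2-SVP in the gas phase.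

Every barrier so far starts from the separated molecules. The two partners also form a complex, a minimum at the reactant end of the path, and the count can start there. This second zero yields a 20.8 kcal/mol barrier above the complex of the two partners, in electronic energy at ωB97M-V/def2-TZVP//B3LYP-D3(BJ)/def2-SVP in the gas phase. The same zero carries a 25.0 kcal/mol barrier above the complex of the two partners, in free energy (low modes after Grimme, 1 M) at ωB97M-V/def2-TZVP//B3LYP-D3(BJ)/def2-SVP in the gas phase.

What remains is where the step leads. The step has a -33.9 kcal/mol reaction energy between the separate, relaxed molecules of the two sides, in electronic energy at ωB97M-V/def2-TZVP//B3LYP-D3(BJ)/def2-SVP in the gas phase. The blind forecast of -26.0 kcal/mol for the reaction energy in electronic energy between the separate, relaxed molecules of the two sides at ωB97M-V/def2-TZVP//B3LYP-D3(BJ)/def2-SVP in the gas phase turned out 7.9 kcal/mol too high. The path has a -31.0 kcal/mol reaction energy between the minima at the two ends of the path, in electronic energy at ωB97M-V/def2-TZVP//B3LYP-D3(BJ)/def2-SVP in the gas phase. The geometry method has a -29.7 kcal/mol reaction energy between the minima at the two ends of the path, in electronic energy at B3LYP-D3(BJ)/def2-SVP in the gas phase.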